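A: The problem as set: `N[c:6]1[n:1][c:9](N)[nH:5][c:7]1N>>[H]/[N:5]=[C:7](\N)[C@@:6]1(N)[N:1]=[C:9]1N` is a single step in which the five-membered ring of `Nc1nc(N)c(N)[nH]1` gives the three-membered ring of `[H]/N=C(\N)[C@@]1(N)N=C1N`. How high is the barrier, and what is the reaction energy?

The RGD1 data set gives the saddle point and the energies: electronic energies at B3LYP-D3/TZVP in the gas phase, each side as the set optimised it. Ours, on the set's geometries, are the bond orders (Wiberg, IAO basis) and the IAO charges, at B3LYP-D3(BJ)/def2-SVP. The set assigned the saddle point to this reaction with a trained classifier, and it reports no path followed from it at a DFT level.

B: Which bonds change between the drawn structures?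

A: In the reactant C9 is bonded to both ring nitrogens, N1 and N5. In the product a new bond C9-C6 closes a ring of C6, N1 and C9, and N5-C9 is lost. N5 keeps its hydrogen and stands outside the ring, and N5-C7 rises to a double bond. The reacting atoms at the saddle point form a ring of four.

B: What would one say from the structures alone?

A: The forecaster reasoned that cutting N5-C9 costs the delocalised stabilisation of the five-membered ring. It thought that the amino groups on C9 and C6 could give back only part of that. The product should therefore lie high, and the barrier was expected to lie above it. The forecaster pictured C9 as bridging N5 and C6, with the new bond advanced and the old one stretched.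

B: And how high is it?

A: The calculation gives a barrier of 72.3 kcal/mol above the reactant. On that height: the blind forecast of 82.0 kcal/mol for the barrier lies 9.7 kcal/mol over the calculated value. The calculation also gives a 31.3 kcal/mol reaction energy. For the way back it gives a reverse barrier of 41.0 kcal/mol above the product.

B: What does the four-membered arrangement look like?

A: The calculated saddle point has lengths of 1.90 Å for C9-C6 and 2.21 Å for N5-C9 at the transition state. On the forming bond: the forecast of 2.00 Å for C9-C6 is 0.10 Å longer than the calculated value and counts as a hit. On the breaking bond: the forecast of 1.90 Å for N5-C9 is 0.31 Å shorter than the calculated value.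

B: How far has each bond changed there?

A: In bond order, C9-C6 has made 36% of its change in bond order, and N5-C9 has made 81% of its change in bond order. The calculation finds that this is a central transition state.

Answer: a barrier of 72.3 kcal/mol above the reactant at B3LYP-D3/TZVP; a reaction energy of 31.3 kcal/mol at B3LYP-D3/TZVP.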